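Which bonds have to be made and broken in `c1ccc([C:2]#[N+:7][N-:5][CH:3]=[CH2:6])nc1>>c1ccc([C:2]2=[N:7][N:5]=[CH:3][CH2:6]2)nc1`? C2-C6 is the new bond. On the left, C6, C3, N5, N7 and C2 make up an open chain, with C6 and C2 at its two ends, and the pyridine ring hangs on C2. The product `[CH:3]1=[N:5][N:7]=[C:2](c2ccccn2)[CH2:6]1` holds a five-membered ring beside that pyridine ring. As drawn, no bond breaks outright. What remains is a rearrangement of bond orders along the chain. C2-N7 is a triple bond on the left and a double bond on the right. N5-C3 rises to a double bond. C3-C6 drops to a single bond. The formal charges on N7 and N5 are gone in the product.

The step drawn here, read from left to right, is a 1,5-electrocyclisation of an N-vinyl nitrile imine.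

What has to be known next is how much energy separates the open chain from the saddle point, and how much separates it from the ring. A careful reader asks something else beforehand: a barrier of what? One saddle point can carry several numbers, all correct, so the kind of energy, the starting point and the level all need naming.

What follows is electronic energy at ωB97M-V/def2-TZVP on geometries from B3LYP-D3(BJ)/def2-SVP in the gas phase wherever nothing else is named, with each barrier counted from the reactant at its lowest located minimum.

How high, then, does the saddle point stand? The calculation finds a barrier of 14.2 kcal/mol in electronic energy above the reactant at its lowest located minimum at ωB97M-V/def2-TZVP//B3LYP-D3(BJ)/def2-SVP in the gas phase.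

Is that number tied to the method behind it? Hold the geometries fixed and exchange only the level: what becomes of the figure?

With the saddle point and the minima on both sides kept as optimised at B3LYP-D3(BJ)/def2-SVP, the barrier in electronic energy above the reactant at its lowest located minimum in the gas phase comes to 18.1 kcal/mol at B3LYP-D3(BJ)/def2-SVP, 17.4 kcal/mol at B3LYP/6-31G(d), 17.2 kcal/mol at M06-2X/6-31G(d), 16.9 kcal/mol at ωB97X-D/def2-TZVP and 14.2 kcal/mol at ωB97M-V/def2-TZVP.

How large is each shift, measured against the level that optimised the geometries? For the first comparison, set against B3LYP-D3(BJ)/def2-SVP, B3LYP/6-31G(d)//B3LYP-D3(BJ)/def2-SVP moves the barrier, counted from the reactant at its lowest located minimum, by 0.7 kcal/mol, which counts as about the same, both in electronic energy in the gas phase. Next in that line, set against B3LYP-D3(BJ)/def2-SVP, M06-2X/6-31G(d)//B3LYP-D3(BJ)/def2-SVP moves the barrier, counted from the reactant at its lowest located minimum, by 0.9 kcal/mol, which counts as about the same, both in electronic energy in the gas phase. Third, set against B3LYP-D3(BJ)/def2-SVP, ωB97X-D/def2-TZVP//B3LYP-D3(BJ)/def2-SVP lowers the barrier, counted from the reactant at its lowest located minimum, by 1.2 kcal/mol, both in electronic energy in the gas phase.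

One question is left: where does the step lead, once the ring has closed?

The step ends with a reaction energy in electronic energy between the minima at the two ends of the path at B3LYP-D3(BJ)/def2-SVP in the gas phase that comes to -40.9 kcal/mol. The closure comes with a reaction energy in electronic energy between the minima at the two ends of the path at ωB97M-V/def2-TZVP//B3LYP-D3(BJ)/def2-SVP in the gas phase that comes to -53.0 kcal/mol.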